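Start at the reactant end of the path, with every bond as drawn on the left of `O=C(C[S:2][O:7][CH2:6][C:3]#[CH:4])C(F)(F)F>>O=C(C[S@:2]([CH:4]=[C:3]=[CH2:6])=[O:7])C(F)(F)F`. The sulfur atom S2 carries two single bonds. One goes to O7, the other to a methylene carbon, and that methylene carbon is joined to a ketone carbonyl whose other substituent is the trifluoromethyl group. O7 in turn is bonded to C6, a second methylene carbon. C6 is joined to C3, and C3 is tied by a triple bond to C4, the terminal carbon, which carries one hydrogen. S2 and C4 stand at the two ends of the chain S2, O7, C6, C3, C4.

As drawn, from left to right, this step is a [2,3]-sigmatropic rearrangement of a propargylic sulfenate to an allenyl sulfoxide.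

On the right of the arrow, S2 is bonded to C4 and doubly bonded to O7, C3 is double-bonded to C4, and C6 is a terminal methylene carbon double-bonded to C3. So C4-S2 forms and C6-O7 breaks. C3-C6 rises to a double bond, O7-S2 rises to a double bond, and the triple bond C4-C3 becomes a double bond. The ketone carbonyl, its trifluoromethyl group and the methylene carbon next to S2 are drawn alike on both sides. At the transition state the reacting atoms form a ring of five atoms, made of S2, O7, C6, C3 and C4.

Now the path itself. Unless something else is named, an energy here is an electronic energy at B3LYP-D3(BJ)/def2-SVP in the gas phase, and a barrier is counted from the minimum at the reactant end of the path. By bond order is meant the Wiberg bond order in the IAO basis. The path runs in one stage.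

S2 and C4 are the atoms to watch for the new bond, C6 and O7 for the old one. How far is C4 from S2 on the climb, and how long is C6-O7? At 25% of the stretch of the path in which the bonds change the electronic energy at B3LYP-D3(BJ)/def2-SVP in the gas phase is 16.9 kcal/mol above the minimum at the reactant end of the path, with C4-S2 at 2.54 Å (bond order 0.19), C6-O7 at 1.68 Å (0.70).

Where on the path does the transition state lie? The transition state lies at 44% of the stretch of the path in which the bonds change.

What do C4-S2 and C6-O7 show at that point? At 44% of the stretch of the path in which the bonds change the electronic energy at B3LYP-D3(BJ)/def2-SVP in the gas phase is 20.9 kcal/mol above the minimum at the reactant end of the path, with C4-S2 at 2.36 Å (bond order 0.37), C6-O7 at 1.97 Å (0.41).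

How far have the bond changes come there, taken over all of them? Judged by how far the bond changes have come at the transition state, 50% on average (under 40% early, over 60% late), the transition state is central; the per cent of the stretch says where it lies on the way, which is another measure.

How high is this saddle point above the reactant end? The calculation gives a 20.9 kcal/mol barrier in electronic energy above the minimum at the reactant end of the path at B3LYP-D3(BJ)/def2-SVP in the gas phase. Beside it stands a 23.1 kcal/mol barrier in electronic energy above the minimum at the reactant end of the path at ωB97M-V/def2-TZVP//B3LYP-D3(BJ)/def2-SVP in the gas phase.

What stands at C4-S2 and C6-O7 on the far side of the saddle point? At 99% of the stretch of the path in which the bonds change the electronic energy at B3LYP-D3(BJ)/def2-SVP in the gas phase is 9.9 kcal/mol above the minimum at the reactant end of the path, with C4-S2 at 1.89 Å (bond order 0.76), C6-O7 at 2.76 Å (0.05). The point at 99% of that stretch is not the path's end: its energy stands 4.9 kcal/mol above the minimum at the product end of the path. The step carries a reaction energy of 5.0 kcal/mol in electronic energy between the minima at the two ends of the path at B3LYP-D3(BJ)/def2-SVP in the gas phase. A basis as small as def2-SVP describes oxidised sulfur poorly. This step's reaction energy is better taken from ωB97M-V/def2-TZVP, which on the same geometries gives -2.0 kcal/mol. Whether the step is uphill or downhill therefore depends on the level. By experiment this kind of rearrangement runs downhill, even where a calculation makes it uphill: in solution, propargylic sulfenates as a rule turn wholly into the allenyl sulfoxides.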